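Which bonds have to be made and which broken, and between which labelled atoms, can be read from `Fc1cc[c:2]([N:1]=[N+:8]=[N-:7])[n:9]n1>>Fc1cc[c:2]2[n:1][n:8][n:7][n:9]2n1`. As drawn, from left to right, this step is an azide-tetrazole ring closure. One bond has to be made, N9-N7, and none has to be broken. The reactant `[N-:7]=[N+:8]=[N:1][c:2]1ccc(F)n[n:9]1` is a pyridazine, a six-membered ring of four carbons and two adjacent nitrogens, with a fluorine and an azido group on the two ring carbons that flank the nitrogen pair. The azido group is a chain of three nitrogens, joined to the ring at C2 through N1, with N8 in the middle bearing the formal positive charge and N7 at the end bearing the formal negative charge. C2 is bonded to N1, to N9 and to a ring carbon that carries one hydrogen. N9 is the ring nitrogen next to C2, and its other ring neighbour is the unlabelled nitrogen attached to the fluorine-bearing carbon. The product `Fc1cc[c:2]2[n:1][n:8][n:7][n:9]2n1` is a bicycle with no formal charges, in which a tetrazole ring of one carbon and four nitrogens shares an edge with the six-membered ring. That shared edge is C2-N9, and N9 has C2, N7 and the unlabelled nitrogen as its three neighbours. The geometries come from B3LYP-D3(BJ)/def2-SVP and stay the same at both levels; a reaction energy is the difference between the reactant and the product, each at its lowest located minimum; electronic energies in the gas phase are used throughout. At B3LYP-D3(BJ)/def2-SVP this step's reaction energy is -4.1 kcal/mol; at ωB97M-V/def2-TZVP it is -9.3 kcal/mol; the shift is -5.2 kcal/mol. Over 401 counted steps of this class, the same change of level shifts the reaction energy by -5.7 kcal/mol in the median, by -6.2 kcal/mol to -5.1 kcal/mol in eight of ten; this step, one of those counted, lies inside that span. On a further step of the class, the estimate of the reaction energy at ωB97M-V/def2-TZVP is the value at B3LYP-D3(BJ)/def2-SVP less 5.7 kcal/mol, give or take 0.6 kcal/mol, as far as that span reaches from the median; such a margin covers the move from one level to the other and says nothing of the error left at the second. This step by the rule: -4.1 kcal/mol less 5.7 kcal/mol comes to -9.8 kcal/mol; the value computed at ωB97M-V/def2-TZVP is -9.3 kcal/mol; 0.5 kcal/mol apart, inside the margin.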